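Start with what is drawn, and look at the groups on the reacting atoms. In `C[C:2](C)=[CH2:8]`, C2 carries two methyl groups and is joined by a double bond to C8, a methylene end with nothing else on it. In `C=[C:7](C)[NH:3]N`, C7 carries one methyl group and a methylene end of its own, and its third neighbour is N3. That nitrogen holds one hydrogen and an amino group. You have two alkene units, then, one of them with a nitrogen on its carbon. The step as a whole is `C[C:2](C)=[CH2:8].C=[C:7](C)[NH:3]N>>C=[C:7](C)[CH2:8][C:2](C)(C)[NH:3]N`.

What has to happen? Compare the two sides atom by atom. C7-C8 forms, N3-C2 forms, N3-C7 breaks and C2-C8 drops to a single bond. The methylene end on C7 keeps its double bond, and the methyl group on C7 stays where it is. The two methyl groups stay on C2. The amino group stays on N3 and travels with it from one carbon to the other. N3, C7, C8 and C2 make up the ring of four atoms at the transition state.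

What would you forecast from that alone? A ring of only four atoms should give poor orbital overlap. The forecaster reasoned that both partners were rich in electrons and lacked a donor-acceptor pairing to ease the way. The forecaster concluded that the barrier would be of the kind seen in thermally forbidden four-centre reorganisations. The forecaster pictured positive character gathering at C2 as C7-C8 formed. The forecaster reasoned that the lone pair on N3 and the adjacent amino group would loosen N3-C7 first. Closure of N3-C2 should then come last. The forecaster judged that simultaneous breaking and making of strong bonds would place the transition state central along the path. It expected a single barrier with no intermediate shelf and so a path of one stage.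

Now walk along the path and see what the calculation has to say. Unless something else is named, an energy here is an electronic energy at B3LYP-D3(BJ)/def2-SVP in the gas phase, and a barrier is counted from the complex of the two partners. The bond orders are of Wiberg's kind, in the IAO basis.

Where do the three bonds stand near the start of the stretch? At 2% of the stretch of the path in which the bonds change the electronic energy at B3LYP-D3(BJ)/def2-SVP in the gas phase is 30.1 kcal/mol above the complex of the two partners, with C7-C8 at 2.63 Å (bond order 0.02), N3-C2 at 2.22 Å (0.08), N3-C7 at 1.42 Å (1.03).

Next, go to the saddle point. Where does it lie? The transition state comes at 37% of the stretch of the path in which the bonds change. The blind forecast that the transition state would be central holds: judged by how far the bond changes have come, the transition state is central. How far has each bond come there? At the transition state, N3-C2 is further along than C7-C8, and at the transition state, N3-C7 is less advanced than C7-C8.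

How high is that saddle point? The climb comes out as a barrier of 62.9 kcal/mol in electronic energy above the complex of the two partners at B3LYP-D3(BJ)/def2-SVP in the gas phase. Right beside it stands a barrier of 64.0 kcal/mol in electronic energy above the complex of the two partners at ωB97M-V/def2-TZVP//B3LYP-D3(BJ)/def2-SVP in the gas phase. On the height of the climb, the blind forecast of 52.0 kcal/mol for the barrier in electronic energy above the complex of the two partners at B3LYP-D3(BJ)/def2-SVP in the gas phase was 10.9 kcal/mol too low.

Do the bonds change together or one after the other? Read the sequence off the path itself. N3-C2 is half changed at 30% of the stretch of the path in which the bonds change, and C7-C8 is half changed at 42% of that stretch. N3-C7 is half changed at 70% of that stretch. The blind forecast that N3-C7 would change before N3-C2 along the path does not hold: along the path N3-C2 changes before N3-C7. Along the path C7-C8 changes before N3-C7.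

And how many stages does the path have? The blind forecast that the path would run in one stage holds: the path has a single stage.

Now go on past the saddle point and take the same three bonds once more. At 74% of the stretch of the path in which the bonds change the electronic energy at B3LYP-D3(BJ)/def2-SVP in the gas phase is 46.2 kcal/mol above the complex of the two partners, with C7-C8 at 1.60 Å (bond order 0.93), N3-C2 at 1.50 Å (0.92), N3-C7 at 1.77 Å (0.48). The point at 74% of that stretch is not the path's end: its energy stands 56.8 kcal/mol above the minimum at the product end of the path. The calculation gives a reaction energy of -10.6 kcal/mol in electronic energy between the minima at the two ends of the path at B3LYP-D3(BJ)/def2-SVP in the gas phase.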